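What barrier does the step `[H]/N=[C:2](/N)[CH:7]=O.C[CH2:6]C>>C[CH:6](C)[CH:7]=O.[H]/N=[CH:2]/N` have in two kinds of calculation, and what allowance does a next step of its class need? Sorted by what happens to the bonds, this step stands with steps that start from two molecules, from a public data set, recomputed alike, in which likewise a carbon-carbon bond forms, a carbon-hydrogen bond forms, a carbon-carbon bond breaks and a carbon-hydrogen bond breaks. The sorting looks at the changing bonds and at which of them share an atom, at nothing beyond in the molecules; the members hold up to 10 non-hydrogen atoms.

H6-C2 and C6-C7 have to form, while C6-H6 and C2-C7 have to break. One reactant, `[H]/N=[C:2](/N)[CH:7]=O`, is formamidine with a formyl group on its central carbon: C2 bears a doubly bonded imino nitrogen, a singly bonded amino nitrogen and C7. The imino nitrogen carries one hydrogen and the amino nitrogen two. C7 is the formyl carbon, with its own hydrogen and a doubly bonded oxygen. The other reactant, `C[CH2:6]C`, is propane, and the reacting carbon C6 is its central methylene carbon, bearing two methyl groups, one further hydrogen and H6. Neither molecule carries a formal charge. Each of the bonds to form links the two molecules, and each of the bonds to break lies inside one of them. At the saddle point, C2, C7, C6 and H6 make up a ring of four atoms. The products carry what is new: in `C[CH:6](C)[CH:7]=O`, the formyl carbon C7 stands on C6, which bears two methyl groups and one hydrogen beside it; in `[H]/N=[CH:2]/N`, formamidine, C2 bears the former H6 beside its two nitrogens.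

Counted from the separated molecules: electronic energies, gas phase, geometries from B3LYP-D3(BJ)/def2-SVP throughout. Between M06-2X/def2-TZVP and ωB97M-V/def2-TZVP this step's barrier moves by +1.9 kcal/mol: from 76.7 kcal/mol to 78.6 kcal/mol. In its class, 86 steps computed alike, the same change comes to +1.5 kcal/mol in the median and to between +0.8 kcal/mol and +1.9 kcal/mol in eight of ten: this step lies at the upper edge of that span. In eight of ten or more of these steps the class's median, added to the barrier at M06-2X/def2-TZVP, gave the barrier at ωB97M-V/def2-TZVP to within 0.7 kcal/mol: on a next step of the class computed alike allow for that much. This step's own barriers, 76.7 kcal/mol at M06-2X/def2-TZVP and 78.6 kcal/mol at ωB97M-V/def2-TZVP, differ by 1.9 kcal/mol; the sum with the median, 78.2 kcal/mol, is 0.4 kcal/mol off, within the allowance. The 86 steps counted include this step.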